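A: Take the reactant as drawn, `[CH2:7]=[CH:9][O:2][CH2:3][C:6](=[CH2:8])OC(F)(F)F`. C6 carries the trifluoromethoxy group and is double-bonded to the methylene end C8. C6 is also joined to C3, a methylene that links it to O2.

B: And on the far side of O2?

A: A vinyl unit, C9 and C7, with nothing but hydrogens on it. C7 and C8 are both methylene ends, and those are the two atoms that meet.

B: Then write the change.

A: `FC(F)(F)O[C:6]([CH2:3][O:2][CH:9]=[CH2:7])=[CH2:8]>>FC(F)(F)O[C:6](=[CH2:3])[CH2:8][CH2:7][CH:9]=[O:2]`. C7-C8 forms and O2-C3 breaks. C9-O2 rises to a double bond, C3-C6 rises to a double bond too, C7-C9 drops to a single bond and C6-C8 drops to a single bond. The product, `[CH2:3]=[C:6]([CH2:8][CH2:7][CH:9]=[O:2])OC(F)(F)F`, has an aldehyde group at C9 and keeps the trifluoromethoxy group on C6.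

B: So where is the fork? Both paths start from one reactant and end at one product.

A: The fork lies in the name of the ring. O2, C3, C6, C8, C7 and C9 form a ring of six atoms at the transition state, and that ring is a chair on one path and a boat on the other. The bonds that change are the same on both.

B: What would one say from the structures alone, before any energy?

A: The forecaster reasoned that the trifluoromethoxy group on C6 would stand at the apex of the ring, at a site neither axial nor equatorial in either shape. The forecaster argued that this group would act on both saddle points alike. That would leave the shapes themselves. The forecaster pictured the fragments as staggered in the chair. In the boat it expected eclipsed fragments and close flagpole hydrogens on C3 and C7, with repulsion between the two pi systems, but it was mistaken about those hydrogens, as the flagpole positions are on C6 and C9. The forecaster expected that the chair path would have the lower barrier, and it guessed a size for the gap. The level is ωB97M-V/def2-TZVP//B3LYP-D3(BJ)/def2-SVP in the gas phase and the energies are given in electronic energy, unless something else is named; a barrier is counted from the reactant at its lowest located minimum. On the order of the two barriers, the blind forecast that the chair path would have the lower barrier holds: the barrier in electronic energy above the reactant at its lowest located minimum at ωB97M-V/def2-TZVP//B3LYP-D3(BJ)/def2-SVP in the gas phase on the boat path, 37.6 kcal/mol, is higher than that on the chair path, 34.3 kcal/mol. The blind forecast of 5.0 kcal/mol for the gap by which the chair path would lie below the other, both barriers taken in electronic energy above the reactant at its lowest located minimum at ωB97M-V/def2-TZVP//B3LYP-D3(BJ)/def2-SVP in the gas phase, came out 1.7 kcal/mol too large, which counts as a hit.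

B: Give me the gap as it stands in the calculation, and the word on the two paths.

A: In the calculation, the barrier in electronic energy above the reactant at its lowest located minimum at ωB97M-V/def2-TZVP//B3LYP-D3(BJ)/def2-SVP in the gas phase of the boat path lies 3.3 kcal/mol above that of the chair path. On the two ring shapes, the chair path is favoured over the boat path, of the paths computed.

B: Both paths end at one product. What energy goes with the overall step?

A: For the overall step, the reaction energy in electronic energy between the separate, relaxed molecules of the two sides at ωB97M-V/def2-TZVP//B3LYP-D3(BJ)/def2-SVP in the gas phase on the chair path, -19.5 kcal/mol, and that on the boat path, -19.5 kcal/mol, are about the same.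

B: Take the energies at the level of the geometries. What do the two barriers come to there?

A: Here, the barrier in electronic energy above the reactant at its lowest located minimum at B3LYP-D3(BJ)/def2-SVP in the gas phase on the boat path, 32.4 kcal/mol, is higher than that on the chair path, 29.5 kcal/mol.

B: Now the saddle points themselves. Where on the path do they stand?

A: For the terms that come next, by bond order is meant the Wiberg bond order in the IAO basis, by charge the IAO charge, at B3LYP-D3(BJ)/def2-SVP. Along the reaction, the transition state is central in both paths.

B: And the bonds and atoms that carry the change?

A: The two paths are about the same in the share of its change in bond order that C7-C8 has made, the share of its change in bond order that O2-C3 has made, the charge on C7, the charge on O2, the charge on C3 and the charge on C8, all at the transition state.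

B: One question for the boat: how do C7-C8 and O2-C3 stand against each other there?

A: For that pair, at the boat transition state, C7-C8 is less advanced than O2-C3.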